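The reaction as drawn is `COc1ccc(C[CH2:6][C:2](=O)[CH:1]=[N+:3]=[N-:5])cc1>>COc1ccc(C[CH2:6][CH:1]=[C:2]=O)cc1.[N:3]#[N:5]`.

The step drawn here, read from left to right, is a Wolff rearrangement.

Which groups sit at the reacting atoms? The left side is one molecule, a diazo ketone. C2 is its carbonyl carbon, bonded to C1 and to C6. C1 is the diazo carbon; it carries one hydrogen and is bonded to N3, and N3 is bonded in turn to the terminal N5. N3 bears a formal positive charge and N5 a formal negative one. C6 is a methylene group, joined through a second methylene group to a para-methoxyphenyl ring.

What stands on the right side? There are two molecules. One is a ketene, in which C2 is doubly bonded to C1 and to its oxygen, and C1 carries C6 and its hydrogen. The other is dinitrogen, made of N3 and N5 alone, and neither atom bears a formal charge there.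

Which bonds are new, and which are gone? One bond is new: C6-C1 forms. Two bonds are gone: C6-C2 breaks, and C1-N3 breaks. On C1, then, C6 stands where N3 stood on the left side.

What becomes of the bonds that stay? C2-C1, a single bond on the left side, rises to a double bond. N3-N5, drawn double on the left side, is drawn triple on the right.

The class is one in which one molecule becomes two; a reaction energy here is the product side's energy less the reactant side's, taken between the separate, relaxed molecules of the two sides; a single level serves throughout, B3LYP-D3(BJ)/def2-SVP in the gas phase, for geometries and harmonic frequencies too; 298.15 K, every species an ideal gas at 1 atm. In electronic energy the reaction energy is -20.9 kcal/mol, in free energy -33.4 kcal/mol: this step's correction comes to -12.5 kcal/mol. One molecule ends as two, so vibration has turned into free motion: the entropy term alone comes to -10.6 kcal/mol; the rest of the correction, -1.9 kcal/mol, is zero-point energy and thermal enthalpy. Class aside, over 8,144 computed steps in which one molecule becomes two, none larger than 24 non-hydrogen atoms, the corrections have their median at -15.1 kcal/mol; -17.1 kcal/mol to -13.3 kcal/mol holds four in five; so a step of no known class is estimated by its electronic reaction energy less 15.1 kcal/mol, with 2.0 kcal/mol as the margin. That margin comes from the steps counted, most of which lose a small molecule, and does not hold for every class: many steps that split a molecule take off about 18 kcal/mol. In this class by itself 110 steps are counted: a median correction of -12.7 kcal/mol, with four in five from -13.3 kcal/mol to -12.1 kcal/mol; this step's own correction lies inside that range. To estimate the reaction energy in free energy of a further step of this class, take 12.7 kcal/mol off its electronic reaction energy and allow 0.6 kcal/mol, as far as that range reaches from the median; a margin here is on the correction alone, not on the reaction energy's own accuracy. Here the rule by the count of molecules yields -36.0 kcal/mol and the calculation -33.4 kcal/mol: a gap of 2.6 kcal/mol, outside that rule's margin of 2.0 kcal/mol. By the class's rule the estimate is -20.9 kcal/mol less 12.7 kcal/mol, or -33.6 kcal/mol: a gap of 0.2 kcal/mol to the computed -33.4 kcal/mol, inside that rule's margin of 0.6 kcal/mol; here the class's rule comes nearer. With the geometries unchanged, a better level, ωB97M-V/def2-TZVP, gives this step an electronic reaction energy of -32.0 kcal/mol.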